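Notes to self on this fragmentation, reading the drawing before any number. The reactant is `[H]/N=C\[C:4](=O)[CH2:6]/[C:8](=N/[H])[CH:5]=C`. C4 is a carbonyl carbon; besides its oxygen it carries an aldimine carbon on one side and the methylene C6 on the other. C6 sits between C4 and C8. C8 is an imine carbon, double-bonded to a nitrogen that bears a hydrogen, and its third neighbour is C5, the inner carbon of a vinyl group. The products are `N=[C:8]=[CH2:6]` and `[H]/N=C\[C:4](=O)[CH:5]=C`.

What has to change? C6-C4 breaks and C8-C5 breaks. C4-C5 forms. In the drawn product C6-C8 rises to a double bond, which gives the cumulated fragment. The four atoms C4, C6, C8 and C5 make up a ring of four at the saddle point. Counting as drawn: two single bonds are given up, one single bond is made, and one single bond becomes double. One molecule gives two.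

Before the numbers, the blind forecast. The forecaster reasoned that a thermal four-centre shift of this kind should be costly, since two single bonds break while only one forms. It reasoned that polarisation would ease the cost. Negative character on C6 was expected to spread into the neighbouring imine, and positive character on C4 was expected to be supported by the carbonyl oxygen and, probably mistakenly, by the attached imine, which is bound through its carbon and withdraws electrons. The forecaster argued that C5 would have to rehybridise to take up C4, and that this should come late. The forecaster concluded that C6-C4 should have lost the greater share of its bond order at the saddle point, while C4-C5 would still be long and only partly made.

Now the geometry of the saddle point. The calculation gives 1.69 Å for C4-C5 and 1.63 Å for C6-C4 and 2.12 Å for C8-C5 at the transition state. On the forming bond: the forecast of 2.25 Å for C4-C5 is 0.56 Å longer than the calculated value. On the acyl-methylene bond: the forecast of 2.15 Å for C6-C4 is 0.52 Å longer than the calculated value.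

Distances alone do not tell how much of each bond's change is done. For the definitions, the bond orders are of Wiberg's kind, in the IAO basis and the charges are IAO charges, at B3LYP-D3(BJ)/def2-SVP on the data set's geometries. On how far each has come: C4-C5 has made 68% of its change in bond order at the transition state, and C6-C4 has made 18% of its change in bond order. For the other breaking bond, C8-C5 has made 72% of its change in bond order. The same picture in bond orders: the bond order of C6-C4 at the transition state, 0.80, is larger than that of C8-C5, 0.29. On the pair around C4: the blind forecast that C6-C4 would be further along than C4-C5 at the transition state does not hold: at the transition state, C4-C5 is further along than C6-C4. Between the two breaking bonds, at the transition state, C8-C5 is further along than C6-C4. For the evenness of the bond changes the calculation gives a synchronicity of 0.67 at the transition state. Averaged over the ring, the three forming and breaking bonds have made 53% of their change in bond order on average at the transition state, and this is a central transition state.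

Where does the charge sit in the ring? The calculation puts -0.34 e on C6 at the transition state and 0.33 e on C8. On the other two ring atoms it puts 0.28 e on C4 and -0.22 e on C5.

Now the energies, and the conventions for them: barriers are counted from the reactant as the data set optimised it on its own; unless something else is named they are given in electronic energy, in the gas phase, at B3LYP-D3/TZVP. Bond orders and charges are ours, at B3LYP-D3(BJ)/def2-SVP on the geometries of the RGD1 data set; the energies are that set's own, at B3LYP-D3/TZVP; the set assigned the saddle point to this reaction with a trained classifier, and it reports no path followed from it at a DFT level. How high is the climb? The calculation gives an 81.7 kcal/mol barrier in electronic energy at B3LYP-D3/TZVP in the gas phase (above the reactant as the data set optimised it on its own). On that height: the blind forecast of 54.0 kcal/mol for the barrier in electronic energy at B3LYP-D3/TZVP in the gas phase (above the reactant as the data set optimised it on its own) lies 27.7 kcal/mol under the calculated value. Comparing the two sides, the calculation gives a 28.6 kcal/mol reaction energy in electronic energy at B3LYP-D3/TZVP in the gas phase (between the molecules of the two sides, each as the data set optimised it on its own). For the way back, recombining the two fragments, it gives a 53.1 kcal/mol reverse barrier in electronic energy at B3LYP-D3/TZVP in the gas phase (above the separate products, each as the data set optimised it on its own).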